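Which bonds have to be made and broken in `CO/[C:5]([CH+:8][CH:1]=[CH2:6])=[CH:9]\Cl>>CO[C:5]1=[CH:8][CH+:1][CH2:6][C@@H:9]1Cl`, and how high is the barrier to that change?

Start with the bonds and take them one at a time. C6-C9 is the one new bond that has to be made: it joins the methylene end of the chain, C6, to the chlorine-bearing carbon, C9. The double bond C6-C1 drops to a single bond. The double bond C5-C9 drops to a single bond as well, and the single bond C5-C8 rises to a double bond. As drawn, from left to right, this step is a 4 pi electrocyclic ring closure of a pentadienyl cation.

Now look at what sits on each atom of the reactant. Read along the chain, its five carbons run C6, C1, C8, C5, C9. C6 is a bare methylene end, with two hydrogens and its double bond to C1. C1 carries one hydrogen. C8 carries one hydrogen and, as drawn, the formal positive charge. C5 carries no hydrogen: its one substituent is the methoxy group, attached through oxygen. C9, at the other end of the chain, carries one hydrogen and the chlorine atom. The two atoms that have to meet are therefore the two ends of the chain, one bearing only hydrogens, the other bearing chlorine. No bond between atoms is cut in this step, and the chlorine atom and the methoxy group stay where they are.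

What is new in the product is a five-membered carbon ring, closed by C6-C9. C9 is now a ring carbon and, as drawn, a stereocentre. The formal positive charge is drawn on C1, and the ring's one double bond is drawn at C5, the carbon with the methoxy group.

On geometries from B3LYP-D3(BJ)/def2-SVP throughout: electronic energies in the gas phase, with barriers from the reactant at its lowest located minimum. Between M06-2X/def2-TZVP and ωB97M-V/def2-TZVP this step's barrier moves by -1.7 kcal/mol: from 5.9 kcal/mol to 4.2 kcal/mol. The 188 steps of its class computed alike show -1.2 kcal/mol in the median for that change, eight of ten between -1.7 kcal/mol and -0.8 kcal/mol: this step lies at the lower edge of that span. In eight of ten or more of these steps the class's median, added to the barrier at M06-2X/def2-TZVP, gave the barrier at ωB97M-V/def2-TZVP to within 0.5 kcal/mol: on a next step of the class computed alike allow for that much. On this step itself 5.9 kcal/mol with the median added gives 4.7 kcal/mol, 0.5 kcal/mol from the 4.2 kcal/mol at ωB97M-V/def2-TZVP: within that allowance; taken as it is, the barrier at M06-2X/def2-TZVP misses that at ωB97M-V/def2-TZVP by 1.7 kcal/mol; this step is one of the 188 steps counted.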